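Question: given only `C[C:8](C)([NH:3]N)[CH2:5][CH2:2]O>>C[C:8](C)=[CH2:5].N[NH:3][CH2:2]O`, how high is the barrier of this step, and what does its transition state look like?

The forecaster pictured a fragmentation in one step, in which the hydrazino nitrogen would change its carbon partner inside a cramped ring of four atoms. The drawn structures give the bookkeeping. In the reactant `C[C:8](C)([NH:3]N)[CH2:5][CH2:2]O`, N3 is bonded to C8, C8 to C5, and C5 to C2, which carries the hydroxyl group. In the products `C[C:8](C)=[CH2:5]` and `N[NH:3][CH2:2]O`, N3 is bonded to C2. So C2-N3 forms, C2-C5 breaks, C8-N3 breaks, and C8-C5 rises to a double bond. The four reacting atoms make up a ring of four at the transition state.

The forecaster reasoned that a four-centre exchange of this kind should be unfavourable in its orbitals, so that the barrier would stand well above those of six-centre steps. It reasoned that the two methyl groups on C8 should support positive charge developing there as N3 departs, and that the lone pair on N3 could attack C2. The forecaster thought that the hydroxyl group on C2 would help somewhat with the character developing at C2 as C2-C5 breaks. The forecaster judged that none of these aids would make the step accessible. On the look of the transition state, the forecaster assumed a roughly balanced trade of bonds, so that the saddle point should be central. Both breaking bonds were expected to be stretched substantially but not cleaved, with C2-C5 guessed somewhat longer than C8-N3.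

Now the geometry of the calculation. The saddle point shows C2-N3 at 2.06 Å and C2-C5 at 2.62 Å and C8-N3 at 1.55 Å at the transition state. For the electronic side of the same picture, by bond order is meant the Wiberg bond order in the IAO basis, by charge the IAO charge, at B3LYP-D3(BJ)/def2-SVP on the data set's geometries. The calculation gives a bond order of 0.40 for C2-C5 at the transition state and a bond order of 0.84 for C8-N3. On how far each bond has changed: C2-C5 has made 60% of its change in bond order, C2-N3 has made 40% of its change in bond order, and C8-N3 has made 13% of its change in bond order. For the ring as a whole, the three forming and breaking bonds have made 38% of their change in bond order on average. The calculation also gives a synchronicity of 0.67 at the transition state. The charges found there are -0.59 e on C5 at the transition state and 0.15 e on C8.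

Next the energies, and here a convention is needed: what follows is electronic energy at B3LYP-D3/TZVP in the gas phase wherever nothing else is named, with each barrier counted from the reactant as the data set optimised it on its own. The energies are the RGD1 data set's own, at B3LYP-D3/TZVP; the set assigned the saddle point to this reaction with a trained classifier and reports no path followed from it at a DFT level; bond orders and charges are ours, at B3LYP-D3(BJ)/def2-SVP on the data set's geometries. The calculation gives a barrier of 91.1 kcal/mol in electronic energy at B3LYP-D3/TZVP in the gas phase (above the reactant as the data set optimised it on its own). For the balance of the two sides it gives a 19.0 kcal/mol reaction energy in electronic energy at B3LYP-D3/TZVP in the gas phase (between the molecules of the two sides, each as the data set optimised it on its own). For the back reaction it gives a reverse barrier in electronic energy at B3LYP-D3/TZVP in the gas phase (above the separate products, each as the data set optimised it on its own) that comes to 72.1 kcal/mol.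

The verdicts, item by item. On the barrier: the blind forecast of 68.0 kcal/mol for the barrier in electronic energy at B3LYP-D3/TZVP in the gas phase (above the reactant as the data set optimised it on its own) lies 23.1 kcal/mol under the calculated value. On the position of the saddle point: the blind forecast that the transition state would be central does not hold: this is an early transition state. On the carbon-carbon bond that breaks: the blind forecast of 2.15 Å for C2-C5 at the transition state is 0.47 Å shorter than the calculated value. On the carbon-nitrogen bond that breaks: the forecast of 2.05 Å for C8-N3 is 0.50 Å longer than the calculated value.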